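`C[n:4]1[n:2][c:8](-c2cccc(Cl)c2)[o:6][c:3]1=O`

The bonds to be broken, C8-O6 and N4-C3, stand in the reaction `C[n:4]1[n:2][c:8](-c2cccc(Cl)c2)[o:6][c:3]1=O>>C[N-:4][N+:2]#[C:8]c1cccc(Cl)c1.O=[C:3]=[O:6]`. As drawn, from left to right, this step is a loss of carbon dioxide from a 1,3,4-oxadiazol-2(3H)-one to a nitrile imine. The reactant is a five-membered heterocycle with a benzene ring attached. Going round the heterocycle, N4 is bonded to N2, N2 to C8 by a double bond, C8 to O6, O6 to C3, and C3 to N4. C3 bears a carbonyl oxygen, N4 a methyl group, and C8 an aryl group, a phenyl ring with chlorine at the meta position. The product side holds two separate molecules. One is the nitrile imine, an open chain whose drawn sequence runs from the methyl carbon through N4 and N2 to C8, with the aryl group at C8. In it N4 carries a formal negative charge and N2 a formal positive charge, and the molecule is neutral overall. The other is carbon dioxide, made up of C3, O6 and the carbonyl oxygen. Neither product holds a bond between atoms that are unbonded in the reactant. C3-O6 rises to a double bond, and C8-N2 rises to a triple bond. The comparison is of electronic energies in the gas phase; reaction energies are differences between the separate, relaxed molecules of the two sides; both levels are run on one set of geometries, from B3LYP-D3(BJ)/def2-SVP. For this step the calculation gives a reaction energy of 51.8 kcal/mol at M06-2X/def2-TZVP and of 53.4 kcal/mol at ωB97M-V/def2-TZVP, a shift of +1.6 kcal/mol. Within the class, over 111 counted steps, the median shift is +2.5 kcal/mol and eight of ten fall between +1.6 kcal/mol and +3.8 kcal/mol; this step is among those counted and lies at the lower end of that span. As to a further step of the class, the estimate of the reaction energy at ωB97M-V/def2-TZVP is the value at M06-2X/def2-TZVP plus 2.5 kcal/mol, give or take 1.3 kcal/mol, that span's farthest reach from its median; it is the shift's spread that the margin measures: how near either level comes to the true value is another matter. For this step the rule yields 51.8 kcal/mol plus 2.5 kcal/mol, that is 54.3 kcal/mol; at ωB97M-V/def2-TZVP the calculation gives 53.4 kcal/mol, 0.9 kcal/mol away, inside the margin.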